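Which groups sit on the reacting atoms? In the nitrone `COC(=O)C[N+:3](=[CH2:7])[O-:1]`, N3 carries a formal positive charge, O1 a formal negative charge, and C7 is a methylene end, double-bonded to N3. The third group on N3 is a methylene that leads to a methyl ester group. In `COC[C:9]#[N:2]`, C9 is triple-bonded to N2 and bears a methoxymethyl group, while N2 has no further substituent. The whole reaction reads `COC(=O)C[N+:3](=[CH2:7])[O-:1].COC[C:9]#[N:2]>>COC[C:9]1=[N:2][CH2:7][N:3](CC(=O)OC)[O:1]1`.

As drawn, from left to right, this step is a 1,3-dipolar cycloaddition of a nitrone to a cyano group.

Which bonds change? C7-N2 forms, and O1-C9 forms. C7-N3 drops to a single bond. N2-C9, a triple bond on the left, stands as a double bond on the right.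

What does the product look like? The structure `COC[C:9]1=[N:2][CH2:7][N:3](CC(=O)OC)[O:1]1` holds a five-membered ring, and neither N3 nor O1 carries a formal charge in it. C7, still a methylene, lies between N2 and N3, and C9 lies between N2 and O1.

Each barrier stands above the separated molecules; all barriers rest on electronic energies from B3LYP-D3(BJ)/def2-SVP; every structure stays as optimised in the gas phase; a solvent model changes the energy alone.

This step's barrier stands at 3.3 kcal/mol in the gas phase and at 9.5 kcal/mol in a conductor-like polarizable continuum model of acetonitrile: a change of +6.2 kcal/mol.

Across the 56 steps counted in this class, this change of medium moves the barrier by +4.1 kcal/mol in the median; +1.6 kcal/mol to +6.2 kcal/mol covers eight of ten steps; this step is one of the counted; it lies at the upper edge of that span.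

With a further step of the class in view, to get the barrier in the conductor-like model of acetonitrile, add 4.1 kcal/mol to the one in the gas phase, plus or minus 2.5 kcal/mol, the farthest that the span runs from its median; no error of a continuum model is in that margin, only the spread of the shift; at 2.5 kcal/mol the margin is over half of the median's 4.1 kcal/mol: the rule says which way the barrier shifts rather than how far.

This step's barrier by the rule is 3.3 kcal/mol plus 4.1 kcal/mol, which is 7.4 kcal/mol, while the conductor-like model of acetonitrile gives 9.5 kcal/mol; the two lie 2.1 kcal/mol apart, inside the margin; with nothing added the gap would be 6.2 kcal/mol.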